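A: Look at the groups in the reaction as drawn, `FC(F)(F)[C:6]1=[C:5](c2ccccc2Cl)[CH2:1][C:2](=[O:7])[CH2:3]1>>[O+:7]#[C-:2].FC(F)(F)[C:6]([C:5](c1ccccc1Cl)=[CH2:1])=[CH2:3]`. C2 is the carbonyl carbon of a five-membered ring and carries O7. Its neighbours C1 and C3 are both methylene carbons, with only hydrogen as substituent. C1 is bonded to C5, which bears the chlorophenyl group; C3 is bonded to C6, which bears the trifluoromethyl group; and C5 and C6 share the ring's double bond.

B: Which bonds have to change?

A: C1-C2 and C3-C2 break, and C2 leaves with O7 as carbon monoxide. C1-C5 rises to a double bond, C6-C3 rises to a double bond, C2-O7 rises to a triple bond, and C5-C6 drops to a single bond.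

A: The step drawn here, read from left to right, is a cheletropic loss of carbon monoxide from a cyclic ketone to a diene.

B: Where do the structures come from?

A: The saddle point and the minima on both sides were optimised at B3LYP-D3(BJ)/def2-SVP in gas phase. Every other level is a single point on those geometries.

B: Then two questions are open. How high is the barrier for this step, and how far does the number differ from level to level?

A: Barriers are counted from the reactant at its lowest located minimum; unless something else is named they are given in electronic energy, in the gas phase, at B3LYP-D3(BJ)/def2-SVP. For this step the calculation finds a barrier of 55.4 kcal/mol in electronic energy above the reactant at its lowest located minimum at B3LYP-D3(BJ)/def2-SVP in the gas phase.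

B: And on the same geometries with another basis set?

A: That single point gives a barrier of 53.1 kcal/mol in electronic energy above the reactant at its lowest located minimum at B3LYP-D3(BJ)/6-31G(d)//B3LYP-D3(BJ)/def2-SVP in the gas phase.

B: What about another functional, with the basis set of the geometry's own level?

A: There the step has a barrier of 63.7 kcal/mol in electronic energy above the reactant at its lowest located minimum at ωB97X-D/def2-SVP//B3LYP-D3(BJ)/def2-SVP in the gas phase.

B: Now the reaction energies. What lies between the ketone and the two separate products, level by level?

A: The geometry's own level has a reaction energy in electronic energy between the separate, relaxed molecules of the two sides at B3LYP-D3(BJ)/def2-SVP in the gas phase that comes to 32.3 kcal/mol. With the other basis set the calculation arrives at a reaction energy in electronic energy between the separate, relaxed molecules of the two sides at B3LYP-D3(BJ)/6-31G(d)//B3LYP-D3(BJ)/def2-SVP in the gas phase that comes to 31.6 kcal/mol. With the other functional the step comes out with a reaction energy in electronic energy between the separate, relaxed molecules of the two sides at ωB97X-D/def2-SVP//B3LYP-D3(BJ)/def2-SVP in the gas phase that comes to 36.6 kcal/mol.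

B: Back to the barrier. How large is each shift, taking the basis set change to begin with?

A: Set against B3LYP-D3(BJ)/def2-SVP, B3LYP-D3(BJ)/6-31G(d)//B3LYP-D3(BJ)/def2-SVP lowers the barrier, counted from the reactant at its lowest located minimum, by 2.2 kcal/mol, both in electronic energy in the gas phase.

B: And the change of functional?

A: Set against B3LYP-D3(BJ)/def2-SVP, ωB97X-D/def2-SVP//B3LYP-D3(BJ)/def2-SVP raises the barrier, counted from the reactant at its lowest located minimum, by 8.4 kcal/mol, both in electronic energy in the gas phase. Outside that comparison, ωB97M-V/def2-TZVP, which benchmarks usually find more accurate, gives this step a barrier of 56.7 kcal/mol and a reaction energy of +26.0 kcal/mol on the same geometries.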